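`O=[C:4]([CH:9]=[N+:7]=[N-:1])[CH2:5]Cc1ccccc1Cl>>[N:1]#[N:7].O=[C:4]=[CH:9][CH2:5]Cc1ccccc1Cl`

`O=[C:4]([CH:9]=[N+:7]=[N-:1])[CH2:5]CF>>[N:1]#[N:7].O=[C:4]=[CH:9][CH2:5]CF`

Taken from left to right as drawn, each of the two reactions is a Wolff rearrangement.

Both reactions do the same job at the same end of the molecule. In the 2-chlorophenyl member and the fluoro member alike, the left-hand side is one molecule, a diazoketone: the carbonyl carbon C4 carries its oxygen, the methylene carbon C5 and the diazo carbon C9, and C9 carries one hydrogen and the N7-N1 unit. The right-hand side is two molecules: a nitrogen molecule made of N1 and N7, and a ketene in which C4 carries the oxygen and C9, and C9 carries C5. The new bond is C5-C9. Two bonds are gone: C5-C4 and C9-N7. C4-C9 rises to a double bond, and N7-N1 is drawn as a triple bond on the right-hand side. The one group that is changed stands on the unlabelled methylene carbon bonded to C5: a ring with chlorine beside the point of attachment in the 2-chlorophenyl member, a fluorine atom in the fluoro member. On each side of each reaction that carbon is the neighbour of C5, so the group stands one carbon removed from C5, on no atom whose bonds change but on a neighbour of one.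

The same structures, optimised at B3LYP-D3(BJ)/def2-SVP, are used for both kinds of energy, and the harmonic frequencies come from that level; only the kind of energy changes; level and medium stay B3LYP-D3(BJ)/def2-SVP and the gas phase; a reaction energy is, for both members, the difference between the separate, relaxed molecules of the two sides, left-hand side subtracted from right-hand side; a difference of 1.0 kcal/mol or less is too close to call; above that, the lower reaction energy is the more negative or less positive one; in the free energies the temperature is 298.15 K and each molecule is an ideal gas at 1 atm; one molecule ends as two in both reactions: translation and rotation are gained at the cost of vibration, a gain of entropy that the free energy counts and the electronic energy does not.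

The reaction energies in electronic energy are -20.6 kcal/mol (the 2-chlorophenyl member) and -21.6 kcal/mol (the fluoro member); the two differ by 1.0 kcal/mol: too close to call.

The 2-chlorophenyl member has a reaction energy of -33.2 kcal/mol in free energy, the fluoro member one of -34.3 kcal/mol, so that the fluoro member lies 1.1 kcal/mol lower.

On paper, the fluoro member's reaction forwards and the 2-chlorophenyl member's backwards add up to an exchange, whose energy is the fluoro member's reaction energy less the 2-chlorophenyl member's.

On going from electronic energy to free energy the reaction energy of the 2-chlorophenyl member shifts by -12.6 kcal/mol, the one of the fluoro member by -12.7 kcal/mol; with its sign, the difference is -1.0 kcal/mol before and -1.1 kcal/mol after the change, 0.1 kcal/mol apart.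

For 135 counted pairs from 108 reactions of the class, this change of the kind of energy shifts a reaction energy by 12.5 kcal/mol and the difference within a pair by 0.4 kcal/mol, median sizes; in eight pairs out of ten the difference changes by at most 0.7 kcal/mol; 63 pairs can be ranked in electronic energy, and in free energy the ranking is unchanged in 48, reversed in none and lost, as too close, in 15; the pairs counted for the class include this pair.

Given a further pair from this class, take the difference in free energy to be its value in electronic energy: within 0.7 kcal/mol of that value eight times out of ten; in 48 of the 63 ranked pairs the lower member stays the same; a difference changes by 0.4 kcal/mol in the median, a reaction energy on its own shifts by 12.5 kcal/mol: at least twice as much; the counts compare one setting with the other and give no verdict on the harmonic treatment.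

Carried over unchanged, this pair's difference would be off by 0.1 kcal/mol, within the 0.7 kcal/mol allowed; and a ranking is possible in free energy (the fluoro member lower) but not in electronic energy.

How often such an estimate holds was counted on some computed cases of the class; for further cases it may hold less often.

The electronic reaction energies are better taken from ωB97M-V/def2-TZVP, which on the same geometries gives -31.6 kcal/mol for the 2-chlorophenyl member and -33.5 kcal/mol for the fluoro member.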